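Problem. Take the rearrangement `[H]/N=[C:5](\N)[C:7](=C)[N:2]=[O:6]>>[H]/N=[C:5](\N)[N+:2]([O-:6])=[C:7]=C`, in which the amidine carbon C5 changes its neighbour. How high is the barrier, and what kind of transition state does the step have in terms of position? The convention for the answer: what follows is electronic energy at B3LYP-D3/TZVP in the gas phase wherever nothing else is named, with each barrier counted from the reactant as the data set optimised it on its own. The energies are the RGD1 data set's own, at B3LYP-D3/TZVP; the set assigned the saddle point to this reaction with a trained classifier and reports no path followed from it at a DFT level; bond orders and charges are ours, at B3LYP-D3(BJ)/def2-SVP on the data set's geometries.

Solution. Read the reactant as drawn. C5 carries an imine nitrogen and an amino group, and its third bond goes to C7. C7 is a vinyl carbon: double bond to a terminal methylene, single bond to the nitroso nitrogen N2, which is doubly bonded to O6. In the product C5 keeps its two nitrogens but is attached to N2. N2 now bears a formal positive charge and O6 a formal negative one, and C7 is a two-coordinate carbon with a double bond on each side.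

So the bookkeeping is this. C5-N2 forms. C5-C7 breaks. N2-O6 drops to a single bond and C7-N2 rises to a double bond. The amidine group is handed over between two atoms that are bonded to each other, so C5, C7 and N2 make a three-membered ring at the saddle point.

Questions to settle: how far apart does C5 sit from each of its two partners at the saddle point, which of the two bonds has come further, where does that place the transition state, and what does it cost?

On geometry, the calculation gives lengths of 1.96 Å for C5-N2 and 2.07 Å for C5-C7 at the transition state. For the electronic side a definition is needed: the charges are IAO charges and the bond orders are of Wiberg's kind, in the IAO basis, at B3LYP-D3(BJ)/def2-SVP on the data set's geometries. With that, the saddle point shows a bond order of 0.33 for C5-N2 at the transition state and a bond order of 0.31 for C5-C7. The two bonds of the ring region that only change order come out with a bond order of 1.42 for N2-O6 and a bond order of 1.46 for C7-N2.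

How far has each of the shifting bonds come? In shares of the change: C5-N2 has made 36% of its change in bond order, and C5-C7 has made 69% of its change in bond order. On the comparison of the two: at the transition state, C5-C7 is further along than C5-N2. For the pair, the two forming and breaking bonds have made 53% of their change in bond order on average at the transition state, and the calculation gives a synchronicity of 0.69 at the transition state. On position: this is a central transition state.

Now the energies. For the forward step the calculation gives a barrier of 60.8 kcal/mol in electronic energy at B3LYP-D3/TZVP in the gas phase (above the reactant as the data set optimised it on its own). For the two sides against each other it gives a reaction energy of 18.0 kcal/mol in electronic energy at B3LYP-D3/TZVP in the gas phase (between the molecules of the two sides, each as the data set optimised it on its own). For the way back it gives a 42.7 kcal/mol reverse barrier in electronic energy at B3LYP-D3/TZVP in the gas phase (above the product as the data set optimised it on its own).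

Answer: a barrier of 60.8 kcal/mol in electronic energy at B3LYP-D3/TZVP in the gas phase (above the reactant as the data set optimised it on its own); a central transition state.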